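`O=[S@@:6](Cc1ccccc1)[O:9][CH2:2][CH:3]=[CH2:5]`

I start at S6 in `O=[S@@:6](Cc1ccccc1)[O:9][CH2:2][CH:3]=[CH2:5]`. S6 carries a benzyl group, one doubly bonded oxygen and O9. O9 leads to C2, a methylene carbon. C2 is joined to C3, and C3 is double-bonded to C5, a methylene end. So the allyl chain hangs on sulfur through oxygen.

Now the other side, `O=[S@:6](Cc1ccccc1)([CH2:5][CH:3]=[CH2:2])=[O:9]`. S6 still carries the benzyl group and the oxygen that was already double-bonded. O9 is double-bonded to S6 here, and C5 is bonded to S6. The double bond of the chain stands between C3 and C2, and C2 is the methylene end.

As drawn, from left to right, this step is a [2,3] rearrangement of an allyl sulfinate to an allyl sulfone.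

I write down the changes. C5-S6 forms. C2-O9 breaks. O9-S6 rises to a double bond. C3-C2 rises to a double bond. C5-C3 drops to a single bond. S6 and C5 are the two ends of a chain of five atoms: S6, O9, C2, C3, C5. The benzyl group stands on S6 on both sides, and I leave it aside.

I fix my terms. Unless something else is named, an energy here is an electronic energy at B3LYP-D3(BJ)/def2-SVP in the gas phase, and a barrier is counted from the minimum at the reactant end of the path. Bond orders are Wiberg bond orders in the IAO basis and charges are IAO charges.

I follow C2-O9 and C5-S6 along the path. I read both at one point: at 26% of the stretch of the path in which the bonds change the electronic energy at B3LYP-D3(BJ)/def2-SVP in the gas phase is 32.3 kcal/mol above the minimum at the reactant end of the path, with C5-S6 at 2.63 Å (bond order 0.14), C2-O9 at 1.93 Å (0.51).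

Where does the transition state lie? The transition state comes at 34% of the stretch of the path in which the bonds change. How high is the barrier? The calculation gives a 33.4 kcal/mol barrier in electronic energy above the minimum at the reactant end of the path at B3LYP-D3(BJ)/def2-SVP in the gas phase. Beside it I set a 35.5 kcal/mol barrier in electronic energy above the minimum at the reactant end of the path at ωB97M-V/def2-TZVP//B3LYP-D3(BJ)/def2-SVP in the gas phase.

Which of C2-O9 and C5-S6 has come further at the transition state? At the transition state, C2-O9 is further along than C5-S6. How far have the bond changes come there? Judged by how far the bond changes have come at the transition state, 45% on average (under 40% early, over 60% late), the transition state is central; the per cent of the stretch says where it lies on the way, which is another measure.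

Do C2-O9 and C5-S6 change together, or one after the other? Along the path C5-S6 lags behind C2-O9. C2-O9 is half changed at 28% of the stretch of the path in which the bonds change, and C5-S6 is half changed at 57% of that stretch. The path has a single stage.

I take S6 and C5 once more, with C2 and O9 beside them: at 99% of the stretch of the path in which the bonds change the electronic energy at B3LYP-D3(BJ)/def2-SVP in the gas phase is 9.8 kcal/mol above the minimum at the reactant end of the path, with C5-S6 at 1.95 Å (bond order 0.67), C2-O9 at 2.69 Å (0.02). At 99% of that stretch the path is not yet at its end: the energy there lies 7.6 kcal/mol above the minimum at the product end of the path. The calculation gives a reaction energy of 2.2 kcal/mol in electronic energy between the minima at the two ends of the path at B3LYP-D3(BJ)/def2-SVP in the gas phase. Oxidised sulfur needs a larger basis than def2-SVP. With the geometries unchanged, a better level, ωB97M-V/def2-TZVP, gives this step a reaction energy of -11.0 kcal/mol. In electronic energy the step is therefore downhill, not uphill.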